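In the reactant on the left of `CC[C@H]1[C@H](C)[C@@H:9]2[N:4]=[N:8][C@@:1]1(C)[N:6]=[N:3]2>>CC[C@H]1[C@H](C)[CH:9]=[N:4][N:8]=[C:1]1C.[N:3]#[N:6]`, C1 carries a methyl group and C9 a hydrogen; the ring carbon next to C1 bears an ethyl group, and the ring carbon next to C9 bears a methyl group.

As drawn, from left to right, this step is a retro-Diels-Alder loss of dinitrogen from the bridged adduct of an azine and an alkene or allene.

What links C1 and C9 in the reactant? Three bridges of two atoms each join them. The N6-N3 bridge and the N4-N8 bridge are each drawn as a double bond, and the third bridge is the pair of carbons that carry the ethyl and methyl groups.

Which bonds are lost? Two bonds break: C1-N6 and N3-C9. The N6-N3 bond rises to a triple bond, and N3 and N6 leave as dinitrogen, `N#N`.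

What is new in the organic product, `CC[C@@H]1[C:1](C)=[N:8][N:4]=[CH:9][C@H]1C`? It is a six-membered ring in which C1-N8 rises to a double bond, C9-N4 rises to a double bond, and N4-N8 drops to a single bond. C1 now bears the methyl group beside its double bond to N8, and C9 bears the hydrogen beside its double bond to N4.

B3LYP-D3(BJ)/def2-SVP, gas phase, for energies, geometries and harmonic frequencies alike; in this class one molecule passes through the saddle point, and both barriers count from the reactant at its lowest located minimum. The zero-point energy is the vibrational energy left at absolute zero; the saddle point's share less the starting point's is added to the electronic barrier.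

In electronic energy the barrier is 10.2 kcal/mol, with zero-point energy 8.4 kcal/mol: this step's correction comes to -1.8 kcal/mol. The corrections of 562 counted steps of the class have a median of -1.9 kcal/mol; four fifths lie from -2.0 kcal/mol to -1.7 kcal/mol; the step told here lies inside that range.

To estimate a further step of this class, take 1.9 kcal/mol off its electronic barrier and expect to be within 0.2 kcal/mol, as for at least four in five counted steps. The rule's answer for this step is 8.3 kcal/mol, the calculated barrier 8.4 kcal/mol; they part by 0.1 kcal/mol: inside the margin.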